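`N#Cc1ccc(-c2ccc(-[c:5]3[n:7][s:4][c:3](=O)[o:1]3)o2)cc1`

Start with the five-membered ring and read off what sits on it. C5 carries the furan ring, and that furan carries the cyanophenyl group. C5 has N7 and O1 as its ring neighbours. C3 sits between O1 and S4, and it bears the carbonyl oxygen. N7 is joined to S4, so the ring runs C5, N7, S4, C3, O1 and back to C5. Here is the reaction as drawn: `N#Cc1ccc(-c2ccc(-[c:5]3[n:7][s:4][c:3](=O)[o:1]3)o2)cc1>>N#Cc1ccc(-c2ccc([C:5]#[N+:7][S-:4])o2)cc1.O=[C:3]=[O:1]`. As drawn, from left to right, this step is a loss of carbon dioxide from a 1,3,4-oxathiazol-2-one to a nitrile sulfide. Two bonds break, C5-O1 and S4-C3, and the carbon dioxide leaves with C3 and O1. On the other side of the arrow, C5, N7 and S4 form the nitrile sulfide, still attached to the furan.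

What would you expect from the structures alone? The forecaster reasoned that one transition state should connect the two ends. It expected both ring bonds to lengthen in the same event, with no intermediate between. The forecaster thought that S4-C3 would be long and weak, a link from a soft sulfur to a carbonyl carbon. C5-O1 was expected to be shorter and stiffer, and it should give way only after the sulfur end had loosened. The forecaster expected the transition state to sit roughly midway. The forecaster reasoned that this ring opening should need heating, and it guessed a figure for the barrier.

Now to the calculation. One convention comes first: unless something else is named, an energy here is an electronic energy at B3LYP-D3(BJ)/def2-SVP in the gas phase, and a barrier is counted from the minimum at the reactant end of the path. One more is needed for the bonds: the bond orders are of Wiberg's kind, in the IAO basis.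

How many stages does the path have? The blind forecast that the path would run in one stage holds: the path runs in one stage.

Now put your eye on C5-O1 and S4-C3: at 1% of the stretch of the path in which the bonds change the electronic energy at B3LYP-D3(BJ)/def2-SVP in the gas phase is 6.0 kcal/mol above the minimum at the reactant end of the path, with C5-O1 at 1.43 Å (bond order 0.97), S4-C3 at 1.86 Å (0.97).

Where does the transition state lie? The transition state comes at 50% of the stretch of the path in which the bonds change.

What do C5-O1 and S4-C3 look like there? At 50% of the stretch of the path in which the bonds change the electronic energy at B3LYP-D3(BJ)/def2-SVP in the gas phase is 35.6 kcal/mol above the minimum at the reactant end of the path, with C5-O1 at 2.02 Å (bond order 0.28), S4-C3 at 2.23 Å (0.50). C5-O1 is further along than S4-C3 at the transition state. As for where that places it, the blind forecast that the transition state would be central does not hold: the two breaking bonds have made 62% of their change in bond order at the transition state, on average: by that measure (under 40% early, over 60% late) it is late; where it lies on the way, in per cent of the stretch, is another measure.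

Do the two bonds change together or one after the other? C5-O1 is half changed at 35% of the stretch of the path in which the bonds change, and S4-C3 is half changed at 49% of that stretch. The blind forecast that S4-C3 would change before C5-O1 along the path has the numbers leaning against it: they put C5-O1 ahead, though not by enough on every measure for a firm call.

How high is the saddle point? For that climb you get a barrier of 44.2 kcal/mol in electronic energy above the minimum at the reactant end of the path at ωB97M-V/def2-TZVP//B3LYP-D3(BJ)/def2-SVP in the gas phase. The path's own figure is a barrier of 35.6 kcal/mol in electronic energy above the minimum at the reactant end of the path at B3LYP-D3(BJ)/def2-SVP in the gas phase. The blind forecast of 32.0 kcal/mol for the barrier in electronic energy above the minimum at the reactant end of the path at B3LYP-D3(BJ)/def2-SVP in the gas phase lies 3.6 kcal/mol under the calculated value.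

Then look at C5-O1 and S4-C3 once more: at 100% of the stretch of the path in which the bonds change the electronic energy at B3LYP-D3(BJ)/def2-SVP in the gas phase is 20.0 kcal/mol above the minimum at the reactant end of the path, with C5-O1 at 2.45 Å (bond order 0.02), S4-C3 at 2.71 Å (0.10). At 100% of that stretch the path is not yet at its end: the energy there lies 12.3 kcal/mol above the minimum at the product end of the path. The calculation gives a reaction energy in electronic energy between the minima at the two ends of the path at B3LYP-D3(BJ)/def2-SVP in the gas phase that comes to 7.7 kcal/mol. With the geometries unchanged, a better level, ωB97M-V/def2-TZVP, gives this step a reaction energy of +18.2 kcal/mol.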